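Nothing is taken on trust here, so start from the drawings alone: `C[C@@H:5]1O[CH2:10]1.O[OH:1]>>C[CH2:5]O[CH2:10][O:1]O` is the first reaction, and `C[CH:9](C)[C:4](=O)CN.[O:7]=[NH:3]>>C[CH:9](C)[NH:3][O:7][C:4](=O)CN` is the second reaction. Check the bookkeeping of each atom by atom: every atom on the left turns up again on the right, in both.

Take the first reaction. Going in are the epoxide `C[C@@H:5]1O[CH2:10]1` and hydrogen peroxide `O[OH:1]`. The epoxide is a ring of three atoms: C5, which bears a methyl group and one hydrogen; C10, a methylene carbon; and the ring oxygen, bonded to both. Hydrogen peroxide is a chain of two oxygens with a hydrogen at each end; O1 is one of the oxygens, and H1 is the hydrogen on it. The remaining hydrogens of the first reaction sit on C5, on C10 and on the methyl group, with one more on the outer oxygen of the peroxide.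

The product `C[CH2:5]O[CH2:10][O:1]O` settles which bonds change. It has no ring, and C5 and C10 are no longer directly bonded: C5-C10 breaks. The ring oxygen keeps its bonds to both carbons and now bridges them as an ether oxygen. C5 has picked up H1, so C5-H1 forms. H1 has left O1, so O1-H1 breaks. C10 now carries O1, so C10-O1 forms. That makes two bonds that form and two that break. What stands at the end that was absent at the start is an ethyl group on the ether oxygen and, across that oxygen, a methylene carbon bearing a peroxide chain with a hydrogen at its end. The optimised saddle point has the reacting atoms C5, C10, O1 and H1 in a ring of four atoms.

Each barrier is counted from the separated molecules; all stand at ωB97M-V/def2-TZVP on geometries from B3LYP-D3(BJ)/def2-SVP in the gas phase. Temperature 298.15 K; zero-point and thermal terms from a frequency calculation at B3LYP-D3(BJ)/def2-SVP. The first reaction's barrier in kcal/mol: electronic energy 71.1; with zero-point energy 68.1; enthalpy 67.8; free energy (harmonic, 1 atm) 78.0; free energy (low modes after Grimme, 1 M) 76.4.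

Now the second reaction, checked the same way. Going in are the ketone `C[CH:9](C)[C:4](=O)CN` and its partner `[O:7]=[NH:3]`. The carbonyl carbon of the ketone is C4; it is bonded on one side to C9, a carbon with two methyl groups and one hydrogen, and on the other side to a methylene carbon with an amino group. In the partner, N3 carries one hydrogen and is doubly bonded to O7.

The product `C[CH:9](C)[NH:3][O:7][C:4](=O)CN` again settles the changes. C9 and C4 are no longer bonded to each other: C9-C4 breaks. C9 is bonded to N3 in the product, so C9-N3 forms. O7 is bonded to C4, so C4-O7 forms. N3-O7 drops to a single bond. That makes two bonds that form and one that breaks, beside the one that changes its order. The hydrogen on N3 is still on N3 in the product, and the hydrogen on C9 is still on C9. Every hydrogen of the second reaction stays on the atom that carried it. The carbonyl group at C4 and the amino group come through intact. New at the end is a chain in which a nitrogen-oxygen single bond links the carbon with the two methyl groups to the carbonyl carbon. The optimised saddle point puts C9, N3, O7 and C4 in a ring of four atoms.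

The barrier of the second reaction, kind by kind, in kcal/mol: 68.5 (electronic energy), 70.1 (with zero-point energy), 69.0 (enthalpy), 82.6 (free energy, harmonic, 1 atm), 80.3 (free energy, low modes after Grimme, 1 M). Moving the standard state from 1 atm to 1 M lowers both free-energy barriers by 1.9 kcal/mol at 298.15 K (RT ln 24.46): in each reaction two molecules become one saddle point. What is left of the last step once the standard state is set aside, +0.3 in the first reaction and -0.4 kcal/mol in the second, is the low modes' treatment after Grimme.

Back to the drawings, side by side. In both reactions a carbon-carbon bond breaks, and its two carbons go to the two ends of a bond in the partner. In the first reaction that partner bond is an oxygen-hydrogen bond, and it breaks outright. In the second reaction it is a nitrogen-oxygen double bond, and a single bond remains. The drawings part in much else besides: a ring of three atoms opens in the first reaction, whereas the carbon-carbon bond of the second reaction lies in an open chain beside a carbonyl group. The peroxide belongs to the first reaction alone, the amino group to the second alone.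

Laid next to each other, the drawings set the terms of the comparison: in the first reaction a hydrogen is among the atoms whose bonds form or break, in the second reaction none is; both start from two molecules and end as one; the two are paired because their electronic barriers lie within 5.0 kcal/mol, their heavy atoms within three, they share no molecule and are not of one class. In electronic energy the first reaction's barrier is the higher by 2.6 kcal/mol; in free energy (low modes after Grimme, 1 M) the second reaction's is, by 3.9 kcal/mol: the order has turned round. Zero-point energy changes the first reaction's barrier less the second's by -4.6, the step to enthalpy by +0.8, the step to free energy by -3.4 and the last step by +0.7 kcal/mol; a plus raises the first reaction's barrier against the second's. Of the four steps zero-point energy moves the gap most; that step leads in 57 of every 100 pairs of this kind (a hydrogen at the changing bonds in one reaction alone; both from two molecules to one) chosen as this one is, computed alike, in which one step leads at all; zero-point energy and the step to enthalpy pull against each other. Adding zero-point energy moves the first reaction's barrier by -3.0 and the second reaction's by +1.6 kcal/mol: the first reaction's step is the lower.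

The bond O1-H1 sits at one end of hydrogen peroxide, on the oxygen that C10 takes up.

The drawings show eight bonds to hydrogen at the start of the first reaction and twelve at the start of the second. Above 2,500 cm-1 the first reaction has eight modes in the two separate molecules and seven at the saddle point, the second twelve and twelve; in both the first count equals the number of bonds to hydrogen atoms; O1-H1, the one bond to hydrogen that breaks in the first reaction, stands beside one such mode that is missing at its saddle point; the second reaction has no bond to hydrogen that breaks and keeps every such mode. Of the two zero-point steps the modes above 2,500 cm-1 give -5.3 in the first reaction and +0.7 kcal/mol in the second, the lower in the first reaction; all other modes together give +2.3 in the first and +0.9 kcal/mol in the second. The zero-point step is the lower where a hydrogen is among the atoms whose bonds form or break, as in 67 of 100 pairs of this kind; here every pair of the kind is counted, whichever step leads, and only the two zero-point steps are compared. The modes above 2,500 cm-1 are the stretches of the bonds to hydrogen; in the first reaction the hydrogen whose bond breaks has no such stretch at the saddle point, and that stretch's zero-point energy comes off the barrier; the modes above 2,500 cm-1 put 6.0 kcal/mol between the two zero-point steps, and all other modes together close 1.4 kcal/mol of that gap again.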